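What happens between these two molecules, and what barrier does the step have?

Start with the groups on the reacting atoms, as drawn in `[CH:4]#[N+:1][NH-:2].CCN(C)[C:7]#[N:6]>>CCN(C)[c:7]1[nH:2][n:1][cH:4][n:6]1`.

As drawn, from left to right, this step is a 1,3-dipolar cycloaddition of a nitrile imine to a cyano group.

In the first molecule, C4 carries one hydrogen and a triple bond to N1, the central nitrogen, which has the positive formal charge. N2 carries one hydrogen and the negative formal charge. In the second molecule, C7 bears an amino nitrogen with a methyl and an ethyl group, and a triple bond joins C7 to N6, which has no substituent. Two bonds form: C4-N6 and N2-C7. C4-N1 and N6-C7, triple in the reactants, are double bonds in a Kekulé drawing of the product. That product is a neutral ring of five atoms: N2, N1, C4, N6 and C7.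

Each barrier stands above the separated molecules; a solvent model enters by single points alone, on the geometries optimised in the gas phase; one level serves throughout, B3LYP-D3(BJ)/def2-SVP, and the energies are electronic.

This step's barrier is 3.7 kcal/mol in the gas phase and 9.8 kcal/mol in a conductor-like polarizable continuum model of acetonitrile: a change of +6.1 kcal/mol.

Across the 48 steps counted in this class, the shift of the barrier has +3.7 kcal/mol as its median and +2.2 kcal/mol to +4.7 kcal/mol as the span of eight in ten; this step, itself counted, lies above that span.

Should a further step of the class come up, to get the barrier in the conductor-like model of acetonitrile, add 3.7 kcal/mol to the one in the gas phase; the margin on that is 1.5 kcal/mol, the span's greatest distance from the median; the margin tells how well the one medium's barrier can stand in for the other's, nothing on the continuum model's accuracy.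

With this step's own numbers the rule reads 3.7 kcal/mol plus 3.7 kcal/mol, or 7.4 kcal/mol, while the conductor-like model of acetonitrile gives 9.8 kcal/mol, and that leaves 2.4 kcal/mol, outside the margin; with nothing added the gap would be 6.1 kcal/mol.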